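In `CC(=O)[N-:9][N+:5](C)=[CH2:4].N#CC[CH:8]=[CH2:3]>>CC(=O)[N:9]1[N:5](C)[CH2:4][CH2:3][C@@H:8]1CC#N`, an acetyl group sits on N9, a methyl group on N5 and a cyanomethyl group on C8, while C4 and C3 are unsubstituted methylene ends. As drawn, from left to right, this step is a 1,3-dipolar cycloaddition of an azomethine imine to an alkene. The dipole `[CH2:4]=[N+:5](C)[N-:9]C(C)=O` is a chain of three atoms, with a formal negative charge on the terminal nitrogen N9, a formal positive charge on the middle nitrogen N5 and a double bond from N5 to C4. The alkene `[CH2:3]=[CH:8]CC#N` has its double bond between C8, which bears one hydrogen, and the terminal carbon C3. Two bonds form between the molecules: C4-C3 links the two methylene ends, and N9-C8 links the acylated nitrogen to the substituted alkene carbon. C4-N5 drops to a single bond, and C3-C8 drops to a single bond. New in the product `CC(=O)[N:9]1[C@@H:8](CC#N)[CH2:3][CH2:4][N:5]1C` is a five-membered ring of N9, N5, C4, C3 and C8 that holds no formal charge, with C8 a stereocentre as drawn. One level throughout, B3LYP-D3(BJ)/def2-SVP, gas phase, geometries and harmonic frequencies included; in this class two molecules meet at the saddle point; each barrier is taken from the separated molecules. To the electronic barrier is added the change in zero-point energy, the energy that a molecule's vibrations keep even at absolute zero. This step has an electronic barrier of 3.2 kcal/mol; with zero-point energy it stands at 4.8 kcal/mol: a correction of +1.6 kcal/mol. 101 steps counted for the class: a median correction of +1.5 kcal/mol, four in five between +1.2 kcal/mol and +1.7 kcal/mol; this step's correction lies inside that range. On a further step of the class add 1.5 kcal/mol to the electronic barrier and keep a margin of 0.3 kcal/mol: that held in at least four of five counted steps. This step's own sum, 4.7 kcal/mol, misses the computed 4.8 kcal/mol by 0.1 kcal/mol: inside the margin.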